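`[CH3:9][OH:5].C[C@@H](C(F)F)[CH:1]=[O:7]`

The carbonyl carbon C1 of `C[C@@H](C(F)F)[CH:1]=[O:7]` carries one hydrogen and stands next to a carbon bearing a methyl group and a difluoromethyl group. That neighbouring carbon is a stereocentre, and none of its bonds is among those that form or break. The partner, `[CH3:9][OH:5]`, offers H9 on C9 and H5 on O5. The step as drawn is `[CH3:9][OH:5].C[C@@H](C(F)F)[CH:1]=[O:7]>>[CH2:9]=[O:5].C[C@@H](C(F)F)[CH2:1][OH:7]`.

The step drawn here, read from left to right, is an uncatalysed transfer of two hydrogens from an alcohol to a carbonyl group.

Read from the structures, H9 passes from C9 to C1 and H5 passes from O5 to O7. The bonds H9-C1 and H5-O7 form, while H9-C9 and O5-H5 break. In the same step, C9-O5 rises to a double bond and C1-O7 drops to a single bond.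

The saddle point and the minima on both sides were optimised at B3LYP-D3(BJ)/def2-SVP in the gas phase. The levels B3LYP-D3(BJ)/6-31G(d) and M06-2X/def2-TZVP enter as single points on those geometries. How far does the barrier at each of these two levels lie from the one at the geometry's own level? And what does each level give for the reaction energy? This discussion concerns one saddle point and three levels, and it offers no ranking of them.

Energies are given in electronic energy at B3LYP-D3(BJ)/def2-SVP in the gas phase and a barrier is counted from the separated molecules, unless something else is named.

Begin with the level that changes the basis set alone. Going from B3LYP-D3(BJ)/def2-SVP to B3LYP-D3(BJ)/6-31G(d)//B3LYP-D3(BJ)/def2-SVP, in electronic energy in the gas phase, raises the barrier, counted from the separated molecules, by 3.5 kcal/mol. The remaining level differs in both functional and basis set. Going from B3LYP-D3(BJ)/def2-SVP to M06-2X/def2-TZVP//B3LYP-D3(BJ)/def2-SVP, in electronic energy in the gas phase, raises the barrier, counted from the separated molecules, by 7.6 kcal/mol.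

The barriers themselves come next. Keeping the structures of the saddle point and of the minima on both sides as B3LYP-D3(BJ)/def2-SVP gave them, the barrier in electronic energy above the separated molecules in the gas phase is 20.4 kcal/mol at B3LYP-D3(BJ)/def2-SVP, 23.9 kcal/mol at B3LYP-D3(BJ)/6-31G(d) and 28.0 kcal/mol at M06-2X/def2-TZVP.

What lies between the two sides of the equation? The calculation finds a 1.6 kcal/mol reaction energy between the separate, relaxed molecules of the two sides, in electronic energy at B3LYP-D3(BJ)/def2-SVP in the gas phase. The second level of the series yields a 2.2 kcal/mol reaction energy between the separate, relaxed molecules of the two sides, in electronic energy at B3LYP-D3(BJ)/6-31G(d)//B3LYP-D3(BJ)/def2-SVP in the gas phase. The third level of the series yields a 2.8 kcal/mol reaction energy between the separate, relaxed molecules of the two sides, in electronic energy at M06-2X/def2-TZVP//B3LYP-D3(BJ)/def2-SVP in the gas phase.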